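`[BH3-:7][NH3+:5].C[C@@H](c1ccccn1)[CH:4]=[O:2]>>[BH2:7][NH2:5].C[C@@H](c1ccccn1)[CH2:4][OH:2]`

`[BH3-:7][NH3+:5].C[C@H](c1ccc(Br)cc1)[CH:4]=[O:2]>>[BH2:7][NH2:5].C[C@H](c1ccc(Br)cc1)[CH2:4][OH:2]`

The two reactions shown share their class: either one, taken from left to right as drawn, is a transfer of two hydrogens from an amine borane to a carbonyl group.

One group is exchanged between the two structures: the 2-pyridyl member carries a six-membered ring with a nitrogen atom beside the ring carbon of attachment, and the 4-bromophenyl member carries a benzene ring with bromine on the ring carbon opposite the attachment. On the left-hand side of each reaction stand the amine borane, in which B7 is bonded to N5, and an aldehyde with its carbonyl group C4-O2. On the right-hand side stand the boron-nitrogen molecule without H5 and H7, and a primary alcohol with its hydroxyl oxygen O2 on C4. For both members, the right-hand side has the new bonds H5-O2 and H7-C4, which the left-hand side lacks. The bonds H5-N5 and B7-H7 are gone from it, and C4-O2 drops to a single bond. The exchanged group stands on no atom whose bonds change. On the left-hand side it is attached to the carbon next to the carbonyl carbon C4; on the right-hand side it is attached to that same carbon, next to C4 of the alcohol. The molecule holding B7 and N5 does not carry it on either side.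

Lower means more negative or less positive, and a lower member is named only where the two differ by more than 1.0 kcal/mol; neither the kind of energy nor the level changes: each number is an electronic reaction energy at B3LYP-D3(BJ)/def2-SVP; structures are not part of the comparison: reactants and products are the gas-phase ones in both media; a reaction energy is, for both members, the difference between the separate, relaxed molecules of the two sides, left-hand side subtracted from right-hand side.

Taken in the gas phase, the reaction energy is -26.8 kcal/mol in the 2-pyridyl member's case and -22.6 kcal/mol in the 4-bromophenyl member's; the two differ by 4.2 kcal/mol, with the 2-pyridyl member the lower.

In a conductor-like polarizable continuum model of toluene the 2-pyridyl member shows a reaction energy of -20.1 kcal/mol, the 4-bromophenyl member one of -16.4 kcal/mol; the two differ by 3.7 kcal/mol, with the 2-pyridyl member the lower.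

The 4-bromophenyl member's reaction energy less the 2-pyridyl member's equals the energy of an exchange on paper, in which the 4-bromophenyl member's reaction runs forwards and the 2-pyridyl member's backwards.

As the medium changes, the 2-pyridyl member's reaction energy shifts by +6.7 kcal/mol, the 4-bromophenyl member's by +6.2 kcal/mol; with its sign, the difference is +4.2 kcal/mol before and +3.7 kcal/mol after the change, 0.5 kcal/mol apart.

From 249 reactions of this class 271 pairs were formed and counted: the median shift of a reaction energy is 5.8 kcal/mol in size, the median change of a difference 0.4 kcal/mol; eight in ten differences change by 0.7 kcal/mol or less; a lower member can be named in the gas phase in 198 pairs: in the conductor-like model of toluene the same member is lower in 190, the other in none, and the call is too close in 8; that count includes this pair.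

Looking ahead to the next pair of this class, take the difference as it stands in the gas phase and use that value in the conductor-like model of toluene: eight pairs out of ten stay within 0.7 kcal/mol; the lower member stays the lower in 190 of 198 pairs that can be ranked; one reaction energy alone shifts by 5.8 kcal/mol in the median, at least double the 0.4 kcal/mol of a difference; what is measured is the change of medium, not the error of the continuum model.

Held against that rule, this pair's difference changes by 0.5 kcal/mol, within the rule's 0.7 kcal/mol; the ranking is the same both times: the 2-pyridyl member lies lower in the gas phase and in the conductor-like model of toluene.

How often such an estimate holds was counted on some computed cases of the class; for further cases it may hold less often.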